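Faced with `C[S:2]Cc1ccccc1Cl.C[CH2:1][Br:5]>>C[S@@+:2](Cc1ccccc1Cl)[CH2:1]C.[Br-:5]`, the forecaster reasoned that a neutral sulfur would attack C1 and drive bromide out in one displacement from the back. As drawn, from left to right, this step is a bimolecular alkylation of a sulfide by an alkyl halide to a sulfonium salt. Partner A is `C[S:2]Cc1ccccc1Cl`, which bears S2, and partner B is `C[CH2:1][Br:5]`, which bears C1 and Br5.

What has to be known first is the height of the climb. The forecaster thought that the sulfur of partner A would suit a primary bromide but would be only modestly nucleophilic as a neutral thioether. The benzyl group should withdraw slightly, and the ortho chlorine should matter little. The forecaster judged that the ethyl carbon would be only lightly hindered from behind. The strong carbon-bromine bond would have to stretch before donation from the sulfur lone pair could pay for it. The forecaster inferred a figure for the barrier above the encounter complex from these points.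

And the geometry? The forecaster reasoned that displacement at a primary carbon by a second-row nucleophile with a heavy leaving group would place the transition state close to the middle. It expected the C1-Br5 bond to be clearly stretched and the S2-C1 bond to remain well beyond its final length. The forecaster concluded that the transition state would be central, and it guessed a length for each of the two bonds.

Does the calculated path need more than one saddle point? The path has a single stage. The structure at its top has a single imaginary frequency of 375i cm-1 and an angle S2-C1-Br5 of 160° at the transition state.

How long is each changing bond there? The forming bond settles at S2-C1 measuring 1.83 Å at the product end of the path. The computed geometry has S2-C1 measuring 2.50 Å at the transition state, and the forecast of 2.35 Å for S2-C1 was 0.15 Å too short, which counts as a hit. The breaking bond opens the path as C1-Br5 measuring 1.99 Å at the reactant end of the path. Stretched, it comes to C1-Br5 measuring 2.57 Å at the transition state. The forecast of 2.45 Å for C1-Br5 was 0.12 Å too short, which counts as a hit.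

Lengths are one measure, and the next thing to know is the bonding itself. Charges are IAO charges and bond orders are Wiberg bond orders in the IAO basis, at B3LYP-D3(BJ)/ma-def2-SVP (with p functions on hydrogen). The bonding there comes to an S2-C1 bond order of 0.38 at the transition state and a C1-Br5 bond order of 0.42. Counted as change, S2-C1 has made 40% of its change in bond order, and C1-Br5 has made 56% of its change in bond order. On average the two forming and breaking bonds stand at 48% of their change in bond order. Turning to the place of this structure on the path, the blind forecast that the transition state would be central holds: the saddle point is central.

Where has the charge gone? Partner A has given up 0.31 e of charge at the transition state, and partner B has taken up 0.31 e of charge at the transition state. On the leaving atom, the path opens with a charge of -0.15 e on Br5 at the reactant end of the path, and the computed geometry has a charge of -0.66 e on Br5 at the transition state. Which pair of frontier orbitals stands closer? The gap from the HOMO of partner B to the LUMO of partner A at B3LYP-D3(BJ)/ma-def2-SVP (with p functions on hydrogen), 6.7 eV, is larger than the gap from the HOMO of partner A to the LUMO of partner B at B3LYP-D3(BJ)/ma-def2-SVP (with p functions on hydrogen), 5.8 eV.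

What does all this cost in energy? Unless something else is named, an energy here is an electronic energy with zero-point energy at ωB97M-V/def2-TZVP on geometries from B3LYP-D3(BJ)/ma-def2-SVP (with p functions on hydrogen) in a conductor-like polarizable continuum model of acetonitrile, and a barrier is counted from the complex of the two partners; the geometries were optimised in that medium too. The price of reshaping the partners comes first. The electronic distortion energy of partner A at B3LYP-D3(BJ)/ma-def2-SVP (with p functions on hydrogen) in a conductor-like polarizable continuum model of acetonitrile, 0.8 kcal/mol, is smaller than that of partner B, 22.4 kcal/mol. Once reshaped, the two meet with an electronic interaction energy of -10.2 kcal/mol between the two distorted partners at the transition state at B3LYP-D3(BJ)/ma-def2-SVP (with p functions on hydrogen) in a conductor-like polarizable continuum model of acetonitrile. The 0.8 kcal/mol of electronic energy to distort partner A, the 22.4 kcal/mol of electronic energy to distort partner B and the electronic interaction energy of -10.2 kcal/mol between them add up to the barrier of 13.0 kcal/mol in electronic energy above the separated molecules at B3LYP-D3(BJ)/ma-def2-SVP (with p functions on hydrogen) in a conductor-like polarizable continuum model of acetonitrile.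

What separates the two ends of the path? The calculation reports a reaction energy of -8.2 kcal/mol in electronic energy with zero-point energy between the minima at the two ends of the path at ωB97M-V/def2-TZVP//B3LYP-D3(BJ)/ma-def2-SVP (with p functions on hydrogen) in a conductor-like polarizable continuum model of acetonitrile.

How high, then, is the step from the complex? The computed answer is a barrier of 20.9 kcal/mol in electronic energy with zero-point energy above the complex of the two partners at ωB97M-V/def2-TZVP//B3LYP-D3(BJ)/ma-def2-SVP (with p functions on hydrogen) in a conductor-like polarizable continuum model of acetonitrile. The blind forecast of 23.0 kcal/mol for the barrier in electronic energy with zero-point energy above the complex of the two partners at ωB97M-V/def2-TZVP//B3LYP-D3(BJ)/ma-def2-SVP (with p functions on hydrogen) in a conductor-like polarizable continuum model of acetonitrile was 2.1 kcal/mol too high.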